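The forecaster pictured an ene-type addition running through a ring of six reacting atoms. The two molecules are `N/[CH:9]=[CH:2]/[OH:7]` and `N[CH:5]=[O:8]`, and partner A is `N/[CH:9]=[CH:2]/[OH:7]`, which bears C2, H7, O7 and C9, and partner B is `N[CH:5]=[O:8]`, which bears C5 and O8. As drawn, the C5-C9 bond forms and joins the two carbon skeletons. The hydrogen H7 changes its oxygen: the O7-H7 bond breaks, and the O8-H7 bond forms. The product `N[CH:5]([OH:8])[CH:9](N)[CH:2]=[O:7]` carries an aldehyde group at C2 and a hydroxyl group at C5.

On the barrier, the forecaster mistakenly reasoned that the enol oxygen and the amino group on C9 should both push density onto C9; the oxygen does, but the amino group pushes it onto C2. On the forecaster's premise, the attacking carbon was expected to be reactive. The forecaster judged the amide carbon C5 to be a weak electrophile, since its own amino group was thought to damp the carbonyl group. The forecaster held that the six-membered arrangement should be geometrically comfortable. It reasoned that a group transfer of this kind should still carry an intrinsic cost, because the carbon-carbon bond formation and the proton migration would have to be coordinated. The barrier guess was expected to balance the reactive enol against the deactivated amide.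

On the proton, the forecaster thought that the carbon-carbon bond formation would drive the process. H7 was expected merely to follow the negative charge developing on O8. At the saddle point the proton should then stand roughly midway and still closer to O7, its origin. On the position of the saddle point, the forecaster assumed a moderately exothermic step, since a strong carbonyl bond and a new carbon-carbon bond would replace a carbon-carbon double bond and an enol (a mistaken tally, as the amide's carbonyl π bond is lost too). The transition state was therefore expected to be central.

The geometry comes before the energy. The optimised saddle point shows 2.19 Å for C5-C9 and 1.09 Å for O8-H7 and 1.38 Å for O7-H7 at the transition state. For the proton, O8-H7 at the transition state, 1.09 Å, is shorter than O7-H7, 1.38 Å. A word on definitions is needed here: by bond order is meant the Wiberg bond order in the IAO basis, by charge the IAO charge, at B3LYP-D3(BJ)/def2-SVP. For the new carbon-carbon bond the calculation gives that C5-C9 stands at 36% of its change in bond order at the transition state. For the two bonds to H7 it gives that O8-H7 stands at 67% of its change in bond order and that O7-H7 stands at 67% of its change in bond order. Over all three, on average the three forming and breaking bonds stand at 57% of their change in bond order.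

The question of height remains, and its convention has to be fixed: energies are given in electronic energy at ωB97M-V/def2-TZVP//B3LYP-D3(BJ)/def2-SVP in the gas phase, unless something else is named, and a barrier is counted from the separated molecules. The calculation gives a barrier of 17.9 kcal/mol in electronic energy above the separated molecules at ωB97M-V/def2-TZVP//B3LYP-D3(BJ)/def2-SVP in the gas phase.

The guesses can now be taken one by one. On the height, the blind forecast of 23.0 kcal/mol for the barrier in electronic energy above the separated molecules at ωB97M-V/def2-TZVP//B3LYP-D3(BJ)/def2-SVP in the gas phase came out 5.1 kcal/mol too high. On the bond from H7 to the amide oxygen, the blind forecast of 1.30 Å for O8-H7 at the transition state came out 0.21 Å too long. On the bond from H7 to the enol oxygen, the forecast of 1.15 Å for O7-H7 came out 0.23 Å too short. On the place of the saddle point along the path, the blind forecast that the transition state would be central holds: this is a central transition state.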